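What barrier does the calculation give for `CCOC(=O)[C:3]1=[CH:4][CH2:9][N:2]=[N:6][C@H:8]1C>>CCOC(=O)/[C:3]([CH:4]=[CH2:9])=[CH:8]\C.[N:2]#[N:6]`, and how far does that number differ from one level of theory to the next?

C9-N2 and C8-N6 break. C9-C4 and C3-C8 each rise to a double bond, N6-N2 rises to a triple bond, and C4-C3 drops to a single bond. No pair of atoms that stands apart in the reactant ends up bonded. The six-membered ring of C3, C4, C9, N2, N6 and C8 opens, the ester group stays on C3, the methyl group stays on C8, and N2 and N6 leave as one molecule. The step drawn here, read from left to right, is a retro-Diels-Alder loss of dinitrogen from a 3,6-dihydropyridazine to a diene.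

The saddle point and the minima on both sides were optimised at B3LYP-D3(BJ)/def2-SVP, and every other level in this answer is a single point on those geometries. Three questions are open. How high is the barrier at the level of the optimisation? What do the five single points give for the same saddle point? How far does each of them stand from the first number?

For what comes next, barriers are counted from the reactant at its lowest located minimum; unless something else is named they are given in electronic energy, in the gas phase, at B3LYP-D3(BJ)/def2-SVP. The optimisation level itself gives the step a 9.5 kcal/mol barrier in electronic energy above the reactant at its lowest located minimum at B3LYP-D3(BJ)/def2-SVP in the gas phase. The first single point changes the basis set alone and comes to a 9.2 kcal/mol barrier in electronic energy above the reactant at its lowest located minimum at B3LYP-D3(BJ)/6-31G(d)//B3LYP-D3(BJ)/def2-SVP in the gas phase. The second keeps the basis set of the optimisation, changes the functional and comes to a 13.1 kcal/mol barrier in electronic energy above the reactant at its lowest located minimum at PBE0-D3(BJ)/def2-SVP//B3LYP-D3(BJ)/def2-SVP in the gas phase. The third returns to the basis set of the first single point, with another functional, and gives an 11.9 kcal/mol barrier in electronic energy above the reactant at its lowest located minimum at M06-2X/6-31G(d)//B3LYP-D3(BJ)/def2-SVP in the gas phase. The fourth gives a 12.5 kcal/mol barrier in electronic energy above the reactant at its lowest located minimum at ωB97M-V/def2-TZVP//B3LYP-D3(BJ)/def2-SVP in the gas phase. The fifth gives a 13.8 kcal/mol barrier in electronic energy above the reactant at its lowest located minimum at ωB97X-D/6-311+G(d,p)//B3LYP-D3(BJ)/def2-SVP in the gas phase.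

Now the reaction energies, for the diene and dinitrogen on the right of the arrow, in the same sequence. The optimisation level gives a reaction energy of -27.0 kcal/mol in electronic energy between the separate, relaxed molecules of the two sides at B3LYP-D3(BJ)/def2-SVP in the gas phase. The first single point gives a reaction energy of -25.6 kcal/mol in electronic energy between the separate, relaxed molecules of the two sides at B3LYP-D3(BJ)/6-31G(d)//B3LYP-D3(BJ)/def2-SVP in the gas phase. The second gives a reaction energy of -19.3 kcal/mol in electronic energy between the separate, relaxed molecules of the two sides at PBE0-D3(BJ)/def2-SVP//B3LYP-D3(BJ)/def2-SVP in the gas phase. The third gives a reaction energy of -26.9 kcal/mol in electronic energy between the separate, relaxed molecules of the two sides at M06-2X/6-31G(d)//B3LYP-D3(BJ)/def2-SVP in the gas phase. The fourth gives a reaction energy of -32.0 kcal/mol in electronic energy between the separate, relaxed molecules of the two sides at ωB97M-V/def2-TZVP//B3LYP-D3(BJ)/def2-SVP in the gas phase. The fifth gives a reaction energy of -28.7 kcal/mol in electronic energy between the separate, relaxed molecules of the two sides at ωB97X-D/6-311+G(d,p)//B3LYP-D3(BJ)/def2-SVP in the gas phase.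

That leaves the third question, the distance of each barrier from the first number. Taking the basis set change to begin with, going from B3LYP-D3(BJ)/def2-SVP to B3LYP-D3(BJ)/6-31G(d)//B3LYP-D3(BJ)/def2-SVP, in electronic energy in the gas phase, moves the barrier, counted from the reactant at its lowest located minimum, by 0.3 kcal/mol, which counts as about the same. For the second single point, going from B3LYP-D3(BJ)/def2-SVP to PBE0-D3(BJ)/def2-SVP//B3LYP-D3(BJ)/def2-SVP, in electronic energy in the gas phase, raises the barrier, counted from the reactant at its lowest located minimum, by 3.6 kcal/mol. With the third single point, going from B3LYP-D3(BJ)/def2-SVP to M06-2X/6-31G(d)//B3LYP-D3(BJ)/def2-SVP, in electronic energy in the gas phase, raises the barrier, counted from the reactant at its lowest located minimum, by 2.4 kcal/mol. In the fourth case, going from B3LYP-D3(BJ)/def2-SVP to ωB97M-V/def2-TZVP//B3LYP-D3(BJ)/def2-SVP, in electronic energy in the gas phase, raises the barrier, counted from the reactant at its lowest located minimum, by 3.0 kcal/mol. And in the fifth, going from B3LYP-D3(BJ)/def2-SVP to ωB97X-D/6-311+G(d,p)//B3LYP-D3(BJ)/def2-SVP, in electronic energy in the gas phase, raises the barrier, counted from the reactant at its lowest located minimum, by 4.3 kcal/mol.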